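`COC(=O)[C:6]1=[C:4](C)[CH2:2][S:3](=O)(=O)[CH2:1]1>>COC(=O)[C:6]([C:4](C)=[CH2:2])=[CH2:1].O=[S:3]=O`

`CCO[C:6]1=[C:4](C)[CH2:2][S:3](=O)(=O)[CH2:1]1>>CCO[C:6]([C:4](C)=[CH2:2])=[CH2:1].O=[S:3]=O`

Read from left to right, both reactions drawn here are of one class: each is a cheletropic loss of sulfur dioxide from a 3-sulfolene to a diene.

Same core in the methoxycarbonyl member and the ethoxy member: a five-membered ring of four carbons and one sulfur, with two oxygens on the sulfur and one carbon-carbon double bond in the ring. Going round the ring, S3 is bonded to the methylene carbons C1 and C2, C2 to C4, C4 to C6 by the double bond, and C6 back to C1. C4 carries a methyl group in both reactants. In both reactions, C2-S3 breaks and C1-S3 breaks. The ring opens, and the sulfur leaves with its two oxygens. C2-C4 rises to a double bond, C6-C1 rises to a double bond, and C4-C6 drops to a single bond. The one change between the members is the group on C6: a methoxycarbonyl group, attached through its carbonyl carbon, or an ethoxy group, attached through oxygen. C6 is neither end of a breaking bond; it stands next to C1, which loses its bond to S3. Each reaction gives sulfur dioxide and an open-chain diene, whose four-carbon backbone runs C1, C6, C4, C2.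

No lower barrier is named where the two lie within 1.0 kcal/mol; for either member a barrier is the height above the reactant at its lowest located minimum; both kinds of energy are asked on one set of geometries, optimised at B3LYP-D3(BJ)/def2-SVP, with the harmonic frequencies from there; the barriers are told at B3LYP-D3(BJ)/def2-SVP, in the gas phase, all of them; for the free energies every molecule counts as an ideal gas at 1 atm and 298.15 K.

The methoxycarbonyl member's barrier stands at 22.4 kcal/mol and the ethoxy member's at 17.7 kcal/mol in electronic energy: the two lie 4.7 kcal/mol apart, and the ethoxy member has the lower barrier.

In free energy one finds a barrier of 19.6 kcal/mol for the methoxycarbonyl member and of 15.8 kcal/mol for the ethoxy member, a gap of 3.8 kcal/mol with the ethoxy member as the lower.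

Going from electronic energy to free energy, the barrier of the methoxycarbonyl member moves by -2.8 kcal/mol, that of the ethoxy member by -1.9 kcal/mol; the gap, the ethoxy member's barrier less the methoxycarbonyl member's, goes from -4.7 kcal/mol to -3.8 kcal/mol: a move of 0.9 kcal/mol.

With 397 pairs of 293 reactions of this class counted, the same change of the kind of energy moves a barrier by 2.5 kcal/mol in the median and a pair's gap by 0.4 kcal/mol, sizes without sign; eight of ten gaps move by 1.2 kcal/mol or less; 225 of the pairs have a gap that is called in electronic energy: in free energy the order is kept in 179 of these, turned round in none and too close to call in 46; this pair is among those counted.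

When a further pair of the class is taken up, the gap in electronic energy stands for the gap in free energy, give or take 1.2 kcal/mol in eight cases of ten; a barrier by itself moves by 2.5 kcal/mol in the median, at least twice as far as a gap (0.4 kcal/mol); these numbers are on the change of the kind of energy alone, not on how true the harmonic treatment is.

This pair's own move of the gap, 0.9 kcal/mol, lies within the 1.2 kcal/mol of eight in ten; and the order stands: the lower barrier is the ethoxy member's in electronic energy and in free energy.

How often such an estimate holds was counted on some computed cases of the class; for further cases it may hold less often.

On the same geometries the more reliable ωB97M-V/def2-TZVP gives electronic barriers of 36.1 kcal/mol for the methoxycarbonyl member and 31.6 kcal/mol for the ethoxy member.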